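`COC(=O)C[C:5]#[N+:9][S-:8].C[CH:3]=[CH2:1]`

Look at the bonds first, class. C5-C1 forms and S8-C3 forms: those are the two new bonds. C1-C3 drops to a single bond. C5-N9 is drawn as a triple bond in the reactant and as a double bond in the product. Here is the step for the methyl member: `COC(=O)C[C:5]#[N+:9][S-:8].C[CH:3]=[CH2:1]>>COC(=O)C[C:5]1=[N:9][S:8][C@H:3](C)[CH2:1]1`. What ring do you get? Read the drawn product and you find a five-membered ring, with three carbons, one nitrogen and one sulfur.

Now the one change. The molecule `COC(=O)C[C:5]#[N+:9][S-:8]` stays the same in both reactions. The alkene carries a methyl group on C3 in `[CH2:1]=[CH:3]C` and a methoxycarbonyl group on C3 in `[CH2:1]=[CH:3]C(=O)OC`. Where does that group sit relative to the reacting atoms? Directly on one of them. C3 is the atom that takes the new bond to S8, and it is also one end of C1-C3. The other end, C1, takes the new bond to C5 and carries no group in either member.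

Carry three questions along with you. What does the swap do to the barrier? What happens at C5-C1 and at S8-C3 in each transition state? And what happens to the charges on the reacting atoms?

Take the barrier. Throughout this case, barriers are counted from the separated molecules; unless something else is named they are given in electronic energy, in the gas phase, at ωB97M-V/def2-TZVP//B3LYP-D3(BJ)/def2-SVP. In the calculation, from the methyl member to the methoxycarbonyl member the barrier in electronic energy above the separated molecules at ωB97M-V/def2-TZVP//B3LYP-D3(BJ)/def2-SVP in the gas phase goes down by 4.9 kcal/mol, from 9.2 kcal/mol to 4.3 kcal/mol.

Now go to the two transition states and look at each one. For everything that comes next, the charges are IAO charges and the bond orders are of Wiberg's kind, in the IAO basis, at B3LYP-D3(BJ)/def2-SVP. Where on the path does each one sit? The transition state is early in both members. And the two new bonds, along with the charge on C5? The two members are about the same in the share of its change in bond order that C5-C1 has made, the share of its change in bond order that S8-C3 has made and the charge on C5, all at the transition state.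

Follow the step to its end, the ring on the right of the arrow. In the calculation, the reaction energy in electronic energy between the separate, relaxed molecules of the two sides at ωB97M-V/def2-TZVP//B3LYP-D3(BJ)/def2-SVP in the gas phase for the methyl member, -55.9 kcal/mol, is lower than that for the methoxycarbonyl member, -54.5 kcal/mol.

Back to the transition states, and to the atoms one at a time. Begin at the atom that carries the group: the charge on C3 at the transition state of the methoxycarbonyl member, -0.19 e, is more negative than that at the transition state of the methyl member, -0.10 e. Its partner in the alkene comes next: the charge on C1 at the transition state of the methoxycarbonyl member, -0.28 e, is more positive than that at the transition state of the methyl member, -0.32 e. Then cross to the sulfur, the atom that is bonding to C3: the charge on S8 at the transition state of the methoxycarbonyl member, 0.04 e, is more positive than that at the transition state of the methyl member, -0.03 e.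

Does the charge on S8 go along with the barrier in this pair?

In this pair the lower barrier in electronic energy above the separated molecules at ωB97M-V/def2-TZVP//B3LYP-D3(BJ)/def2-SVP in the gas phase goes with the more positive charge on S8 at the transition state.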